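Let us start with what is drawn on the board. The reactant is `C=[C:9](N)[N:7](N)[C:6](=O)[OH:1]`. C9 is the inner carbon of a terminal alkene; it carries an amino group and is bonded to N7. N7 in turn bears its own amino group and the carboxylic acid carbon C6, and C6 holds a carbonyl oxygen and the hydroxyl oxygen O1. The products are `C=[C:9](N)[OH:1]` and `N[N:7]=[C:6]=O`. So the hydroxyl group moves as a unit. The bond C9-O1 forms, N7-C9 breaks, and C6-O1 breaks. The atoms C9, N7, C6 and O1 make up a ring of four atoms at the transition state.

What would one say from the structures alone? The forecaster reasoned that a small cyclic rearrangement of this kind should be costly. It thought that the amino group on C9 could let that carbon carry positive charge once N7 departs. It reasoned that the amino group on N7 and the carbonyl at C6 would let N7 take up negative charge and pass into the cumulated product. The forecaster therefore expected N7-C9 to stretch before O1 completes its move to C9. It expected one barrier with no intermediate, a transition state about midway, and a barrier softened by the two amino groups.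

Now we walk the path. We write two conventions in the corner of the board: by bond order is meant the Wiberg bond order in the IAO basis, and barriers are counted from the minimum at the reactant end of the path; unless something else is named they are given in electronic energy, in the gas phase, at B3LYP-D3(BJ)/def2-SVP.

We look at the four ring atoms at the start of the stretch, asking where O1 stands relative to C9: at 1% of the stretch of the path in which the bonds change the electronic energy at B3LYP-D3(BJ)/def2-SVP in the gas phase is 28.5 kcal/mol above the minimum at the reactant end of the path, with C9-O1 at 2.32 Å (bond order 0.01), N7-C9 at 1.61 Å (0.88), C6-O1 at 1.35 Å (1.03).

Where does the top lie? In the calculation, the transition state comes at 45% of the stretch of the path in which the bonds change. At that place the three bonds can be read side by side: at 45% of the stretch of the path in which the bonds change the electronic energy at B3LYP-D3(BJ)/def2-SVP in the gas phase is 80.2 kcal/mol above the minimum at the reactant end of the path, with C9-O1 at 1.82 Å (bond order 0.42), N7-C9 at 2.10 Å (0.26), C6-O1 at 1.49 Å (0.75). As for the placement of the saddle point, the blind forecast that the transition state would be central holds: judged by how far the bond changes have come, the transition state is central.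

Which bond moves when? We take the bond from nitrogen to the alkene carbon: N7-C9 reaches half of its change at 30% of the stretch of the path in which the bonds change. For the new bond to oxygen, C9-O1 reaches half of its change at 51% of that stretch. On the sequence, the blind forecast that N7-C9 would change before C9-O1 along the path holds: along the path C9-O1 lags behind N7-C9. The third bond is the one from the acid carbon to its hydroxyl oxygen, and here along the path C6-O1 lags behind N7-C9. The blind forecast that the path would run in one stage holds: along the path the bonds change in one stage.

At the product end we check whether the two fragments have come apart and whether the hydroxyl group sits on its new carbon: at 100% of the stretch of the path in which the bonds change the electronic energy at B3LYP-D3(BJ)/def2-SVP in the gas phase is 46.7 kcal/mol above the minimum at the reactant end of the path, with C9-O1 at 1.38 Å (bond order 0.99), N7-C9 at 2.68 Å (0.01), C6-O1 at 2.29 Å (0.07).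

That leaves the height. The optimised saddle point corresponds to a barrier in electronic energy above the minimum at the reactant end of the path at B3LYP-D3(BJ)/def2-SVP in the gas phase that comes to 80.2 kcal/mol. A single point on the same geometry yields a barrier in electronic energy above the minimum at the reactant end of the path at ωB97M-V/def2-TZVP//B3LYP-D3(BJ)/def2-SVP in the gas phase that comes to 81.1 kcal/mol. Concerning the height, the blind forecast of 34.0 kcal/mol for the barrier in electronic energy above the minimum at the reactant end of the path at B3LYP-D3(BJ)/def2-SVP in the gas phase was 46.2 kcal/mol too low.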